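`CO[C:7]([O:9][CH2:4][C:8](c1ccccc1)=[CH2:3])=[S:1]>>CO[C:7](=[O:9])[S:1][CH2:3][C:8](c1ccccc1)=[CH2:4]`

`COC(OC)[C:8](=[CH2:3])[CH2:4][O:9][C:7](OC)=[S:1]>>COC(OC)[C:8]([CH2:3][S:1][C:7](OC)=[O:9])=[CH2:4]`

As drawn, from left to right, either reaction is a [3,3] rearrangement of an O-allylic thiono compound to the S-allylic thiolo compound, drawn as one step.

The phenyl member and the dimethoxymethyl member share one reacting frame. In each starting molecule, C7 carries a methoxy group, a double bond to S1 and a single bond to O9. O9 is tied through the methylene carbon C4 to C8, and C8 is joined by a double bond to the terminal methylene carbon C3. These six atoms, S1, C7, O9, C4, C8 and C3, are the ones that react. The new bond S1-C3 forms and the bond O9-C4 breaks. C7-O9 rises to a double bond, S1-C7 drops to a single bond, C4-C8 rises to a double bond and C8-C3 drops to a single bond. The one change between the two reactions is the group on C8: a phenyl ring in the phenyl member, and in the dimethoxymethyl member a carbon bearing one hydrogen and two methoxy groups. As drawn, C8 keeps its three neighbours, with no bond made or broken to it, and it stands next to C3, where a bond forms, and next to C4, where one breaks. Each product has S1 bonded to C3 and C7, a carbonyl at C7 with O9 and the methoxy group, and C4 as the terminal methylene carbon on C8, with the phenyl or dimethoxymethyl group in its place.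

The numbers compared are electronic energies in the gas phase; a gap is called only where it is larger than 1.0 kcal/mol; each structure is the one optimised at B3LYP-D3(BJ)/def2-SVP, whatever the level of its energy; the zero of both barriers is the reactant at its lowest located minimum.

At B3LYP/def2-SVP, the phenyl member has a barrier of 26.3 kcal/mol and the dimethoxymethyl member one of 28.0 kcal/mol: the two lie 1.7 kcal/mol apart, and the phenyl member has the lower barrier.

At B3LYP-D3(BJ)/def2-SVP the barrier is 23.7 kcal/mol for the phenyl member and 24.9 kcal/mol for the dimethoxymethyl member, a gap of 1.2 kcal/mol with the phenyl member as the lower.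

From B3LYP/def2-SVP to B3LYP-D3(BJ)/def2-SVP the phenyl member's barrier moves by -2.6 kcal/mol and the dimethoxymethyl member's by -3.1 kcal/mol; the dimethoxymethyl member's barrier less the phenyl member's makes a gap of +1.7 kcal/mol before the change and of +1.2 kcal/mol after, a move of 0.5 kcal/mol.

Across 143 counted pairs of 121 reactions in this class, 2.5 kcal/mol is the median size of a barrier's move and 0.8 kcal/mol that of a gap's; eight of ten gaps move by 1.6 kcal/mol or less; of the 77 pairs whose gap is called at B3LYP/def2-SVP, the order is kept at B3LYP-D3(BJ)/def2-SVP by 55, turned round by 3 and too close to call for 19; the count holds this pair too.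

For a further pair of this class, the gap at B3LYP/def2-SVP stands for the gap at B3LYP-D3(BJ)/def2-SVP, give or take 1.6 kcal/mol in eight cases of ten; the barriers themselves move at least twice as far: 2.5 kcal/mol in the median against 0.8 kcal/mol; the 1.6 kcal/mol comes from the spread of the gaps' moves and holds nothing of the error of either level.

Here the gap moves by 0.5 kcal/mol and so lies within the 1.6 kcal/mol that eight of ten keep; the order of the two holds, with the phenyl member the lower at B3LYP/def2-SVP as at B3LYP-D3(BJ)/def2-SVP.

How often such an estimate holds was counted on some computed cases of the class; for further cases it may hold less often.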